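In `COC[C:2]1=[C:3](C)[N:4](C)[C:6](=[O:5])[C:7]1=O>>COC[C:2](/[C:3](C)=[N:4]/C)=[C:7]=O.[C-:6]#[O+:5]` the bonds that have to be broken are N4-C6 and C6-C7, and no bond has to be made between atoms that are apart in the reactant.

As drawn, from left to right, this step is a loss of carbon monoxide from a pyrrole-2,3-dione to an imidoylketene.

The reactant, `COC[C:2]1=[C:3](C)[N:4](C)[C:6](=[O:5])[C:7]1=O`, is a five-membered ring of one nitrogen and four carbons. C6 stands between N4 and C7 and carries O5 as its carbonyl oxygen; C7 is a carbonyl carbon as well. The ring's carbon-carbon double bond joins C2 and C3. A methoxymethyl group stands on C2, a methyl group on C3 and another methyl group on N4.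

The product side holds two molecules. One, `[C-:6]#[O+:5]`, consists of C6 and O5 alone: C6-O5 is drawn as a triple bond, with a formal negative charge on C6 and a formal positive charge on O5. The other, `C/[N:4]=[C:3](\C)[C:2](=[C:7]=O)COC`, is an open chain in which N4-C3 rises to a double bond, C2-C3 drops to a single bond and C7-C2 rises to a double bond. C7 stands between two double bonds, one to C2 and one to its own oxygen, as the central carbon of the ketene unit, and N4 is the nitrogen of an imine unit.

Throughout this class one molecule becomes two; the geometries, the harmonic frequencies and the energies all come from one level, B3LYP-D3(BJ)/def2-SVP in the gas phase; each reaction energy is the difference between the separate, relaxed molecules of the two sides: what the product side has, less what the reactant side has. The electronic reaction energy of this step, 44.1 kcal/mol, becomes 39.4 kcal/mol with zero-point energy: the correction amounts to -4.7 kcal/mol. Every vibration keeps some energy even at absolute zero, its zero-point energy; two molecules made from one have fewer vibrations together than the one had. Over all 8,144 computed steps in which one molecule becomes two, whatever their class, none larger than 24 non-hydrogen atoms, -3.8 kcal/mol is the median correction, and from -5.0 kcal/mol to -2.4 kcal/mol lie four in five; a step of an unknown class can go by this: take 3.8 kcal/mol off its electronic reaction energy, give or take 1.4 kcal/mol. Narrowed to this class (226 counted steps) the median correction is -4.8 kcal/mol and four in five fall between -5.1 kcal/mol and -4.6 kcal/mol; this step's own correction lies inside that range. On a further step of the class the estimate of the reaction energy with zero-point energy is its electronic reaction energy less 4.8 kcal/mol, give or take 0.3 kcal/mol, that range's farthest reach from its median; it is the correction's spread that the margin measures: how accurate the reaction energy is at this level is another matter. On this step, by the count of molecules alone, 44.1 kcal/mol less 3.8 kcal/mol gives 40.3 kcal/mol, 0.9 kcal/mol from the computed 39.4 kcal/mol: inside the count's margin of 1.4 kcal/mol. By the class's median, 44.1 kcal/mol less 4.8 kcal/mol, the estimate for this step is 39.3 kcal/mol: a gap of 0.1 kcal/mol to the computed 39.4 kcal/mol, inside the class's margin of 0.3 kcal/mol; of the two the class's rule lands nearer. With the geometries unchanged, a better level, ωB97M-V/def2-TZVP, gives this step an electronic reaction energy of +33.3 kcal/mol.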